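What the forecaster could see was a pair of structures, the bonds that change between them, the level and the medium. What it could not see was any number of the calculation: neither an energy, nor a length, nor a bond order. The case under discussion is a single step, `C[N-:9][N+:8]#[C:6]C(F)(F)F.CC(C)[C:3](C)=[CH2:4]>>CC(C)[C@@:3]1(C)[N:9](C)[N:8]=[C:6](C(F)(F)F)[CH2:4]1`.

As drawn, from left to right, this step is a 1,3-dipolar cycloaddition of a nitrile imine to an alkene.

Partner A is `C[N-:9][N+:8]#[C:6]C(F)(F)F`, which bears C6, N8 and N9, and partner B is `[CH2:4]=[C:3](C)C(C)C`, which bears C3 and C4. In partner A, C6 carries the trifluoromethyl group and is drawn with a triple bond to N8, which bears the formal positive charge. N8 is joined to N9, which bears the formal negative charge and a methyl group. In partner B, the double bond joins C3 to C4. C4 is a methylene end, while C3 bears a methyl group and an isopropyl group. Two bonds form, C6-C4 and N9-C3, so the two molecules close to a ring of five atoms: C3, C4, C6, N8 and N9. In the drawn product, C4-C3 drops to a single bond, and C6 and N8 share a double bond. C3 then bears a methyl group, an isopropyl group, N9 and C4.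

From these drawings the forecaster built its picture of the saddle point. The forecaster reasoned that the trifluoromethyl group would make C6 the electrophilic end of the dipole. It reasoned that the terminal C4 would carry the larger coefficient of the nucleophilic alkene orbital. C6-C4 was thought to be the shorter of the two new contacts. N9-C3 should stay long, with C3 on its way to a quaternary center. The lower intrinsic reactivity of the nitrogen terminus should add to that. The forecaster argued that a strongly exergonic reaction should pass through an early transition state, with both forming bonds still long. For the barrier, the forecaster reasoned that the trifluoromethyl group would lower the empty orbital of the dipole, and that this would help the addition to an alkyl-substituted alkene. Against that, it expected a large entropic cost from bringing two molecules together, and it expected the forming quaternary center at C3 to add a further cost.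

What follows is free energy (harmonic, 1 atm) at ωB97M-V/def2-TZVP on geometries from B3LYP-D3(BJ)/def2-SVP in the gas phase, with each barrier counted from the separated molecules, wherever nothing else is named. For the step as drawn, the calculation gives a 20.4 kcal/mol barrier in free energy (harmonic, 1 atm) above the separated molecules at ωB97M-V/def2-TZVP//B3LYP-D3(BJ)/def2-SVP in the gas phase. The blind forecast of 24.0 kcal/mol for the barrier in free energy (harmonic, 1 atm) above the separated molecules at ωB97M-V/def2-TZVP//B3LYP-D3(BJ)/def2-SVP in the gas phase lies 3.6 kcal/mol over the calculated value. The whole step comes out with a reaction energy of -54.0 kcal/mol in free energy (harmonic, 1 atm) between the separate, relaxed molecules of the two sides at ωB97M-V/def2-TZVP//B3LYP-D3(BJ)/def2-SVP in the gas phase.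

How far apart are the reacting atoms at the saddle point? The optimised structure, which has a single imaginary frequency of 262i cm-1, shows C6-C4 measuring 2.29 Å at the transition state. The forecast of 2.15 Å for C6-C4 is 0.14 Å shorter than the calculated value and counts as a hit. For the other new bond, the same structure has N9-C3 measuring 2.65 Å. The forecast of 2.45 Å for N9-C3 is 0.20 Å shorter than the calculated value. For comparison, the closed ring has C6-C4 measuring 1.51 Å at the product end of the path and N9-C3 measuring 1.50 Å.

Which of these contacts carries the motion across the saddle point? In the calculation, of the stretching of the two forming bonds in the imaginary mode, C6-C4 makes up 79%, and of the stretching of the two forming bonds in the imaginary mode, N9-C3 makes up 21%.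

What does it cost to bring each partner into this geometry? Here the electronic distortion energy of partner A at B3LYP-D3(BJ)/def2-SVP in the gas phase, 10.6 kcal/mol, is larger than that of partner B, 3.3 kcal/mol. The contact between the two comes to an electronic interaction energy of -13.9 kcal/mol between the two distorted partners at the transition state at B3LYP-D3(BJ)/def2-SVP in the gas phase. For the frontier orbitals of the two partners, the gap from the HOMO of partner A to the LUMO of partner B at B3LYP-D3(BJ)/def2-SVP, 7.5 eV, is larger than the gap from the HOMO of partner B to the LUMO of partner A at B3LYP-D3(BJ)/def2-SVP, 5.3 eV.

How much of each new bond exists at the saddle point? By bond order is meant the Wiberg bond order in the IAO basis, by charge the IAO charge, at B3LYP-D3(BJ)/def2-SVP. Along the path the bonds change in one stage. For the bonds already present in the partners, the computed structure has C6-N8 with a bond order of 1.95 at the transition state, C4-C3 with a bond order of 1.68 and N9-N8 with a bond order of 1.55. The forming bonds show C6-C4 with a bond order of 0.24 and N9-C3 with a bond order of 0.13. C6-C4 has made 24% of its change in bond order, and N9-C3 has made 14% of its change in bond order. On average the two forming bonds stand at 19% of their change in bond order, with a synchronicity of 0.73 at the transition state. As to the position along the path, the blind forecast that the transition state would be early holds: the saddle point is early.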